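Look at the two reactants as drawn before you think about any energy. The methyl member is `C/[C:1](N)=[C:7](/N)[CH2:5][C:8](=O)O` and the hydroxy member is `N/[C:1](O)=[C:7](\N)[CH2:5][C:8](=O)O`. In both, C1 and C7 share a double bond, each of them bears an amino group, and C7 carries the methylene carbon C5, which holds the carboxyl carbon C8. What has to happen? C5-C8 breaks, C8-C1 forms, and the double bond is redrawn from C1 and C7 to C7 and C5; the labelled equation for the methyl case is `C/[C:1](N)=[C:7](/N)[CH2:5][C:8](=O)O>>C[C:1](N)([C:8](=O)O)[C:7](N)=[CH2:5]`. The reacting atoms form a ring of four atoms at the transition state. Where does the one change sit? Directly on C1, the atom that receives the carboxyl group.

What would you expect from that? The forecaster pictured the migrating carboxyl group carrying electron density away, which would leave the three-carbon unit partly positive. It reasoned that the oxygen lone pairs of a hydroxy group should support such a C1 better than a methyl group could. The forecaster thought the hydroxy group would also stabilise the reactant, but it judged the effect at the transition state to be the stronger one. The hydroxy member was therefore expected to have the lower barrier, by a moderate margin.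

A word on conventions: what follows is electronic energy at ωB97M-V/def2-TZVP on geometries from B3LYP-D3(BJ)/def2-SVP in the gas phase wherever nothing else is named, with each barrier counted from the minimum at the reactant end of the path. On the order of the two barriers, the blind forecast that the hydroxy member would have the lower barrier holds: the barrier in electronic energy above the minimum at the reactant end of the path at ωB97M-V/def2-TZVP//B3LYP-D3(BJ)/def2-SVP in the gas phase for the methyl member, 52.6 kcal/mol, is higher than that for the hydroxy member, 51.3 kcal/mol. As for the size of the gap, the blind forecast of 3.0 kcal/mol for the gap by which the hydroxy member would lie below the other, both barriers taken in electronic energy above the minimum at the reactant end of the path at ωB97M-V/def2-TZVP//B3LYP-D3(BJ)/def2-SVP in the gas phase, came out 1.7 kcal/mol too large, which counts as a hit. Stated from one member to the other, the barrier in electronic energy above the minimum at the reactant end of the path at ωB97M-V/def2-TZVP//B3LYP-D3(BJ)/def2-SVP in the gas phase of the hydroxy member lies 1.3 kcal/mol below that of the methyl member.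

Now the transition states themselves, and here by bond order is meant the Wiberg bond order in the IAO basis, at B3LYP-D3(BJ)/def2-SVP. The changed group stands on C1. The bond to ask about at once is C8-C1, and the calculation finds that the share of its change in bond order that C8-C1 has made at the transition state of the methyl member, 73%, is smaller than that at the transition state of the hydroxy member, 79%. How does it stand against the breaking bond? In the one case at the transition state of the methyl member, C5-C8 is less advanced than C8-C1, and in the other C8-C1 is further along than C5-C8 at the transition state of the hydroxy member. For the remaining measures, the two members are about the same in the mean share of their change in bond order that the two forming and breaking bonds have made, the share of its change in bond order that C5-C8 has made and the synchronicity, all at the transition state. On the position along the path, the transition state is central in both members. Where does the step end? In the computed energies, the reaction energy in electronic energy between the minima at the two ends of the path at ωB97M-V/def2-TZVP//B3LYP-D3(BJ)/def2-SVP in the gas phase for the hydroxy member, 5.5 kcal/mol, is higher than that for the methyl member, 1.1 kcal/mol.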